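As drawn, the step reads `c1c(c([c:9]c(C(F)(F)F)c1)N(C[CH:4]=[CH2:7])C(c1ncccc1)=O)-c1cc(Oc2cccc3c2nc(N)c([nH]3)=O)ncn1>>[nH]1c(=O)c(N)nc2c1cccc2Oc1ncnc(-c2ccc([c:9]3c2N(C(c2ccccn2)=O)C[CH:4][CH2:7]3)C(F)(F)F)c1`. In the reactant, C9 is a ring carbon with an open valence. It is flanked by the ring carbon bearing the trifluoromethyl group and by the ring carbon bearing the amide nitrogen, and the next ring carbon along carries the pyrimidine ring. The amide nitrogen holds a carbonyl group bearing a pyridine ring, and also an allyl group, whose methylene is bonded to C4, which is doubly bonded to the terminal methylene C7. As drawn, the step is a six-membered ring closure by an aryl radical on an allyl group. In the product, C7 is bonded to C9, and C4 bears one hydrogen and an open valence. C7-C9 forms, and C7-C4 becomes single.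

How far apart are C7 and C9 at the saddle, and how long is C7-C4 there? The optimised saddle point has C7-C9 at 2.37 Å at the saddle point and a C7-C4 distance of 1.34 Å in the transition structure. Set beside these are a C7-C4 distance of 1.32 Å at the reactant end, a C7-C4 distance of 1.49 Å at the product end of the path and a C7-C9 distance of 1.51 Å at the path's product end.

How high is the barrier to this ring closure, and where does the step finish in energy? For the energies, values are gas-phase electronic energy, counted from the minimum on the reactant side. The origin of both energies and geometries is a neural network potential, OrbMol v2. The ring closure has, in the calculation, a barrier of 2.3 kcal/mol. The step as drawn comes with a -39.6 kcal/mol reaction energy, between the path's two minima. The path was traced from a single initial conformer. The potential was trained to match ωB97M-V in def2-TZVPD.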